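Look at the atoms that react in `COC(=O)O[c:2]1nc[cH:9][n:6][n:8]1.Fc1ccccc1[C:7]#[CH:1]>>COC(=O)O[c:2]1nc[cH:9][cH:1][c:7]1-c1ccccc1F.[N:6]#[N:8]`. On the triazine, C2 carries the methyl carbonate group through an oxygen atom and is bonded to N8, while C9 carries a plain hydrogen and is bonded to N6. On the alkyne, C7 carries the benzene ring, with its fluorine on the carbon next to the point of attachment, and C1 carries a hydrogen. As drawn, C2 meets C7 and C9 meets C1, which makes two new bonds, so the carbon bearing the carbonate ends up beside the carbon bearing the benzene ring. C2-N8 and N6-C9 break, and N6 and N8 leave the ring as dinitrogen. What stays behind is a six-membered ring with one nitrogen.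

The step drawn here, read from left to right, is a Diels-Alder reaction of a triazine or pyridazine with an alkyne in which dinitrogen leaves in the same kinetic step. From the saddle point the path followed at this level leads down to the aromatic ring and dinitrogen and passes the bicyclic adduct's geometry without stopping at a minimum.

Anyone planning this coupling asks two things. How high is the barrier? And how far does that figure differ from one level of theory to another? The saddle point and the minima on both sides were optimised at B3LYP-D3(BJ)/def2-SVP, and every other level here is a single point on those same geometries.

Unless something else is named, an energy here is an electronic energy at B3LYP-D3(BJ)/def2-SVP in the gas phase and a barrier is counted from the separated molecules. The calculation gives a barrier of 16.9 kcal/mol in electronic energy above the separated molecules at B3LYP-D3(BJ)/def2-SVP in the gas phase. Changing the basis set alone brings a barrier of 15.8 kcal/mol in electronic energy above the separated molecules at B3LYP-D3(BJ)/6-31G(d)//B3LYP-D3(BJ)/def2-SVP in the gas phase. With that basis set and another functional, the step has a barrier of 19.6 kcal/mol in electronic energy above the separated molecules at M06-2X/6-31G(d)//B3LYP-D3(BJ)/def2-SVP in the gas phase. A third functional on a third basis set puts the step at a barrier of 19.2 kcal/mol in electronic energy above the separated molecules at PBE0-D3(BJ)/def2-TZVP//B3LYP-D3(BJ)/def2-SVP in the gas phase. The last single point on these geometries comes out as a barrier of 24.0 kcal/mol in electronic energy above the separated molecules at ωB97X-D/6-311+G(d,p)//B3LYP-D3(BJ)/def2-SVP in the gas phase.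

Now the overall energy change from the two starting molecules to the new ring and dinitrogen, in the same order of levels. The geometry's own level has a reaction energy of -100.4 kcal/mol in electronic energy between the separate, relaxed molecules of the two sides at B3LYP-D3(BJ)/def2-SVP in the gas phase. Next comes a reaction energy of -100.7 kcal/mol in electronic energy between the separate, relaxed molecules of the two sides at B3LYP-D3(BJ)/6-31G(d)//B3LYP-D3(BJ)/def2-SVP in the gas phase. The third figure is a reaction energy of -102.4 kcal/mol in electronic energy between the separate, relaxed molecules of the two sides at M06-2X/6-31G(d)//B3LYP-D3(BJ)/def2-SVP in the gas phase. The fourth computed figure is a reaction energy of -99.3 kcal/mol in electronic energy between the separate, relaxed molecules of the two sides at PBE0-D3(BJ)/def2-TZVP//B3LYP-D3(BJ)/def2-SVP in the gas phase. The series closes with a reaction energy of -101.6 kcal/mol in electronic energy between the separate, relaxed molecules of the two sides at ωB97X-D/6-311+G(d,p)//B3LYP-D3(BJ)/def2-SVP in the gas phase.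

Back to the barrier, this time with each single point set against the level of the geometry. For the change of basis set, from B3LYP-D3(BJ)/def2-SVP to B3LYP-D3(BJ)/6-31G(d)//B3LYP-D3(BJ)/def2-SVP the barrier, counted from the separated molecules, falls by 1.1 kcal/mol; both barriers are in electronic energy in the gas phase. Next, from B3LYP-D3(BJ)/def2-SVP to M06-2X/6-31G(d)//B3LYP-D3(BJ)/def2-SVP the barrier, counted from the separated molecules, rises by 2.7 kcal/mol; both barriers are in electronic energy in the gas phase. Then, from B3LYP-D3(BJ)/def2-SVP to PBE0-D3(BJ)/def2-TZVP//B3LYP-D3(BJ)/def2-SVP the barrier, counted from the separated molecules, rises by 2.3 kcal/mol; both barriers are in electronic energy in the gas phase. And for the remaining level, from B3LYP-D3(BJ)/def2-SVP to ωB97X-D/6-311+G(d,p)//B3LYP-D3(BJ)/def2-SVP the barrier, counted from the separated molecules, rises by 7.1 kcal/mol; both barriers are in electronic energy in the gas phase.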